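`O=[C:5]=[CH:6]C(F)(F)F.COC(=O)OC[CH:4]=[O:3]`

Notes to self on the ketene plus aldehyde series. Every member uses the same aldehyde, `COC(=O)OC[CH:4]=[O:3]`: C4 is the carbonyl carbon, O3 is its oxygen, and next to C4 sits a methylene that carries the methyl carbonate through an oxygen. The partner always has one hydrogen and one varied group on C6, and C6 is doubly bonded to C5, which carries the ketene oxygen. Two bonds form in every member: C6-C4 closes and C5-O3 closes. C6-C5 drops to a single bond, and C4-O3 drops to a single bond. Written out for the trifluoromethyl member, this is `O=[C:5]=[CH:6]C(F)(F)F.COC(=O)OC[CH:4]=[O:3]>>COC(=O)OC[C@@H:4]1[C@@H:6](C(F)(F)F)[C:5](=O)[O:3]1`. Each product is drawn as a four-membered ring of three carbons and one oxygen, with a carbonyl in the ring and the varied group still in place.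

The partners are `O=[C:5]=[CH:6]C(F)(F)F`, `CS[CH:6]=[C:5]=O`, `O=[C:5]=[CH:6]Cl`, `CC[CH:6]=[C:5]=O` and `O=[C:5]=[CH:6]F`. The variation sits directly on C6, a reacting atom. By the atom bound to C6 they fall into three sets: the trifluoromethyl and ethyl members put carbon there, the methylthio member puts sulfur, and the chloro and fluoro members put a halogen. The trifluoromethyl carbon carries three fluorines; the ethyl carbon carries two hydrogens and a methyl.

The forecaster pictured O3 attacking C5 while C6 took on negative character. It reasoned that the group on C6 would decide the barrier through how well it stabilised that charge and how far it lowered the empty orbital at C5. The forecaster expected that the trifluoromethyl member would have the lowest barrier because that group would withdraw strongly and push no lone pair back. The chloro member should come next because chlorine would withdraw strongly and donate back only weakly. The fluoro member should sit behind it because its lone pair would donate efficiently and partly cancel the activation. The forecaster judged that the methylthio member would land behind the halogens and ahead of the ethyl member because sulfur would donate into the ketene yet help the charge on C6 somewhat. The ethyl member should have the highest barrier because that group would only donate and offer nothing to stabilise the charge.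

Now the computed barriers. Barriers are counted from the separated molecules; unless something else is named they are given in electronic energy, in the gas phase, at ωB97M-V/def2-TZVP//B3LYP-D3(BJ)/def2-SVP. On the ordering of the five, the blind forecast that the barriers would rise in the order the trifluoromethyl member, the chloro member, the fluoro member, the methylthio member and the ethyl member does not hold: in rising order of the barrier in electronic energy above the separated molecules at ωB97M-V/def2-TZVP//B3LYP-D3(BJ)/def2-SVP in the gas phase: the fluoro member, 12.1 kcal/mol; the chloro member, 16.7 kcal/mol; the ethyl member, 21.5 kcal/mol; the methylthio member, 22.6 kcal/mol, and the trifluoromethyl member, 23.4 kcal/mol, about the same. The series covers a range of 11.3 kcal/mol between the lowest and the highest value of the barrier in electronic energy above the separated molecules at ωB97M-V/def2-TZVP//B3LYP-D3(BJ)/def2-SVP in the gas phase in the series.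

Now the reaction energies. In rising order of the reaction energy in electronic energy between the separate, relaxed molecules of the two sides at ωB97M-V/def2-TZVP//B3LYP-D3(BJ)/def2-SVP in the gas phase: the fluoro member, -46.0 kcal/mol; the chloro member, -39.2 kcal/mol; the ethyl member, -37.2 kcal/mol; the methylthio member, -33.4 kcal/mol, and the trifluoromethyl member, -33.4 kcal/mol, about the same. Does the reaction energy go along with the barrier here?

Among the five members, in every pair that differs in both, the lower barrier in electronic energy above the separated molecules at ωB97M-V/def2-TZVP//B3LYP-D3(BJ)/def2-SVP in the gas phase goes with the lower reaction energy between the separate, relaxed molecules of the two sides.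

Next, the geometry at the transition state. The calculation finds C6-C4 at 2.37 Å and C5-O3 at 1.86 Å at the transition state of the fluoro member, next to C6-C4 at 2.26 Å and C5-O3 at 1.87 Å at the transition state of the chloro member. The optimised structures also have C6-C4 at 2.28 Å and C5-O3 at 1.83 Å at the transition state of the ethyl member and C6-C4 at 2.47 Å and C5-O3 at 1.69 Å at the transition state of the methylthio member. Then there is C6-C4 at 2.30 Å and C5-O3 at 1.68 Å at the transition state of the trifluoromethyl member. Does the C5-O3 distance at the transition state go along with the barrier?

Among the five members, in every pair that differs in both, the lower barrier in electronic energy above the separated molecules at ωB97M-V/def2-TZVP//B3LYP-D3(BJ)/def2-SVP in the gas phase goes with the longer C5-O3 distance at the transition state; in two further pairs the barrier differs though that distance does not.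

Bond orders are the next thing to look at. Bond orders are Wiberg bond orders in the IAO basis, at B3LYP-D3(BJ)/def2-SVP. In rising order of the share of its change in bond order that C5-O3 has made at the transition state: the chloro member, 36%, and the fluoro member, 36%, and the ethyl member, 39%, about the same; the methylthio member, 50%, and the trifluoromethyl member, 51%, about the same. For the other forming bond, C6-C4 has covered 26% of the way to its product bond order at the transition state of the fluoro member, and C6-C4 has covered 31% of the way to its product bond order at the transition state of the chloro member. C6-C4 has covered 34% of the way to its product bond order at the transition state of the ethyl member, and C6-C4 has covered 35% of the way to its product bond order at the transition state of the trifluoromethyl member. C6-C4 has covered 25% of the way to its product bond order at the transition state of the methylthio member. Comparing the two bonds there, C5-O3 is further along than C6-C4 at the transition state of the methylthio member. On the position of the saddle points, the transition state of the trifluoromethyl member is central, and the transition state of the methylthio member is early. The transition state of the fluoro member is early, the transition state of the chloro member is early, and the transition state of the ethyl member is early.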